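`CCC[C@:9]1(c2ccccc2)[CH2:7][C:3](=O)[O:4]1`

The bonds to watch are C7-C9 and O4-C3, and this is the step that breaks them: `CCC[C@:9]1(c2ccccc2)[CH2:7][C:3](=O)[O:4]1>>CCC[C:9](c1ccccc1)=[O:4].O=[C:3]=[CH2:7]`. What can you read off the left side? You see a ring of four members, C9, C7, C3 and O4, with a carbonyl oxygen on C3 and a phenyl ring and a propyl chain on C9. Both C7-C9 and O4-C3 have to break, and the ring falls into two molecules, `CCC[C:9](=[O:4])c1ccccc1` and `[CH2:7]=[C:3]=O`. And what has to be made? C7-C3 rises to a double bond, and C9-O4 rises to a double bond. The step drawn here, read from left to right, is a [2+2] cycloreversion of a beta-lactone to a ketene and a carbonyl compound.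

How high is the barrier to this step? How far does that number differ from one level to the next? And what does the reaction energy come to? Keep those three questions open for now.

All the geometries come from one source: the saddle point and the minima on both sides were optimised at B3LYP-D3(BJ)/def2-SVP, and every other level you meet today is a single point on those geometries. The level is B3LYP-D3(BJ)/def2-SVP in the gas phase and the energies are given in electronic energy, unless something else is named; a barrier is counted from the reactant at its lowest located minimum.

Begin at the geometry's own level, where the calculation finds a barrier of 47.4 kcal/mol in electronic energy above the reactant at its lowest located minimum at B3LYP-D3(BJ)/def2-SVP in the gas phase. Strip the dispersion term away and you have a barrier of 48.7 kcal/mol in electronic energy above the reactant at its lowest located minimum at B3LYP/def2-SVP//B3LYP-D3(BJ)/def2-SVP in the gas phase. What comes with another basis set? Here you read a barrier of 47.1 kcal/mol in electronic energy above the reactant at its lowest located minimum at B3LYP-D3(BJ)/6-31G(d)//B3LYP-D3(BJ)/def2-SVP in the gas phase. And with a third basis set? That level has a barrier of 45.1 kcal/mol in electronic energy above the reactant at its lowest located minimum at B3LYP-D3(BJ)/def2-TZVP//B3LYP-D3(BJ)/def2-SVP in the gas phase. Two other levels remain, each with a functional of its own. One of them gives a barrier of 52.9 kcal/mol in electronic energy above the reactant at its lowest located minimum at M06-2X/def2-TZVP//B3LYP-D3(BJ)/def2-SVP in the gas phase. The other shows a barrier of 55.4 kcal/mol in electronic energy above the reactant at its lowest located minimum at ωB97X-D/6-311+G(d,p)//B3LYP-D3(BJ)/def2-SVP in the gas phase.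

Now the reaction energies, in the same order of levels. The geometry's own level carries a reaction energy in electronic energy between the separate, relaxed molecules of the two sides at B3LYP-D3(BJ)/def2-SVP in the gas phase that comes to 26.1 kcal/mol. Next you have a reaction energy in electronic energy between the separate, relaxed molecules of the two sides at B3LYP/def2-SVP//B3LYP-D3(BJ)/def2-SVP in the gas phase that comes to 19.7 kcal/mol. The second basis set brings a reaction energy in electronic energy between the separate, relaxed molecules of the two sides at B3LYP-D3(BJ)/6-31G(d)//B3LYP-D3(BJ)/def2-SVP in the gas phase that comes to 27.3 kcal/mol. With the third, you find a reaction energy in electronic energy between the separate, relaxed molecules of the two sides at B3LYP-D3(BJ)/def2-TZVP//B3LYP-D3(BJ)/def2-SVP in the gas phase that comes to 20.5 kcal/mol. The fifth entry is a reaction energy in electronic energy between the separate, relaxed molecules of the two sides at M06-2X/def2-TZVP//B3LYP-D3(BJ)/def2-SVP in the gas phase that comes to 25.5 kcal/mol. The sixth is a reaction energy in electronic energy between the separate, relaxed molecules of the two sides at ωB97X-D/6-311+G(d,p)//B3LYP-D3(BJ)/def2-SVP in the gas phase that comes to 27.3 kcal/mol.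

How far does each barrier stand from the one at the geometry's own level? Begin with the dispersion term: at B3LYP-D3(BJ)/def2-SVP, in electronic energy, the D3(BJ) dispersion term lowers the barrier, counted from the reactant at its lowest located minimum, by 1.3 kcal/mol. Then come the basis sets: in electronic energy in the gas phase, the change from B3LYP-D3(BJ)/def2-SVP to B3LYP-D3(BJ)/6-31G(d)//B3LYP-D3(BJ)/def2-SVP moves the barrier, counted from the reactant at its lowest located minimum, by 0.2 kcal/mol, which counts as about the same. For the third basis set, in electronic energy in the gas phase, the change from B3LYP-D3(BJ)/def2-SVP to B3LYP-D3(BJ)/def2-TZVP//B3LYP-D3(BJ)/def2-SVP lowers the barrier, counted from the reactant at its lowest located minimum, by 2.3 kcal/mol. For the first of the two remaining levels, in electronic energy in the gas phase, the change from B3LYP-D3(BJ)/def2-SVP to M06-2X/def2-TZVP//B3LYP-D3(BJ)/def2-SVP raises the barrier, counted from the reactant at its lowest located minimum, by 5.5 kcal/mol. And for the second of them, in electronic energy in the gas phase, the change from B3LYP-D3(BJ)/def2-SVP to ωB97X-D/6-311+G(d,p)//B3LYP-D3(BJ)/def2-SVP raises the barrier, counted from the reactant at its lowest located minimum, by 8.0 kcal/mol.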